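The step as drawn is `C[C@:2]12[C@H](C(N)=O)C[C@H:3]([N:7]=[N:9]1)[N:5]=[N:8]2>>C[C:2]1=[N:9][N:7]=[CH:3]C[C@H]1C(N)=O.[N:5]#[N:8]`. C2 bears a methyl group, and its carbon neighbour in the ring bears a primary amide group and one hydrogen. C3 bears one hydrogen, and its carbon neighbour is a methylene group, bonded in turn to the amide-bearing carbon. The step drawn here, read from left to right, is a retro-Diels-Alder loss of dinitrogen from the bicyclic adduct of an azine and an alkene.

What is the skeleton of the reactant? `C[C@:2]12[N:8]=[N:5][C@H:3](C[C@H]1C(N)=O)[N:7]=[N:9]2` is a bicycle with C2 and C3 as bridgeheads. Three bridges of two atoms each join them: N9 and N7, N8 and N5, and the amide-bearing carbon with the methylene carbon. Any two of these bridges, with the bridgeheads, make a six-membered ring. N7-N9 and N8-N5 are both drawn as double bonds. Each bridgehead carbon has two nitrogen neighbours: N8 and N9 on C2, N5 and N7 on C3.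

Which bonds break? Two do: C2-N8 and N5-C3. These are the two links that tie the N8-N5 bridge to the bridgeheads. No new bond forms between atoms that were apart in the reactant; every other change is a change of order between atoms already bonded.

What becomes of the freed bridge? N8-N5 rises to a triple bond. N8 and N5 now stand alone as dinitrogen, `N#N`.

And what remains of the bicycle? It is the six-membered ring `C[C:2]1=[N:9][N:7]=[CH:3]C[C@H]1C(N)=O`, made of the N9 and N7 bridge and the two-carbon bridge between C2 and C3. C2-N9 rises to a double bond, C3-N7 rises to a double bond, and N7-N9 drops to a single bond between them. C2 now bears the methyl group and C3 its one hydrogen, each at a carbon of a new carbon-nitrogen double bond. The amide-bearing carbon keeps its hydrogen and its amide group, and it is the one stereocentre drawn in this ring.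

Counted from the reactant at its lowest located minimum; in this class one molecule passes through the saddle point; all at B3LYP-D3(BJ)/def2-SVP, geometries and harmonic frequencies too, as an ideal gas at 298.15 K and 1 atm. From electronic to Gibbs free energy a barrier adds three changes: zero-point energy, thermal enthalpy, and entropy times minus the temperature. A correction of -2.4 kcal/mol leads from 9.2 kcal/mol in electronic energy to 6.8 kcal/mol in free energy. One molecule keeps its translation and nearly all its rotation: the entropy term alone comes to -0.8 kcal/mol. In the 214 reactions counted for this class the median correction is -2.2 kcal/mol, four in five from -2.4 kcal/mol to -1.9 kcal/mol; here it lies at the lower end of that range. Among these reactions a correction of -2.2 kcal/mol brought the electronic barrier to the one in free energy, within a margin of 0.3 kcal/mol, in at least four cases in five. 9.2 kcal/mol less 2.2 kcal/mol leaves 7.0 kcal/mol; computed: 6.8 kcal/mol; the gap, 0.2 kcal/mol, lies inside the margin.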